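`CS(=O)(=O)[C:4]([CH:2]=[CH2:6])=[CH2:9].O=C[CH:1]=[CH2:5]`

The bonds to be made and broken, among them C6-C5 and C9-C1, are read from the reaction as drawn: `CS(=O)(=O)[C:4]([CH:2]=[CH2:6])=[CH2:9].O=C[CH:1]=[CH2:5]>>CS(=O)(=O)[C:4]1=[CH:2][CH2:6][CH2:5][C@@H:1](C=O)[CH2:9]1`. As drawn, from left to right, this step is a Diels-Alder reaction. The left side holds two molecules. The diene `[CH2:6]=[CH:2][C:4](=[CH2:9])S(C)(=O)=O` is a chain of four carbons, C9, C4, C2 and C6, with the double bonds C4-C9 and C6-C2 joined through the single bond C2-C4. C4 carries a methylsulfonyl group, attached through its sulfur atom, and C2 carries one hydrogen. C6 and C9 are the two methylene ends of the diene. The dienophile `[CH2:5]=[CH:1]C=O` is an aldehyde with the double bond C5-C1; C1 carries the formyl group and one hydrogen, and C5 is a methylene end. The right side holds one molecule, `CS(=O)(=O)[C:4]1=[CH:2][CH2:6][CH2:5][C@@H:1](C=O)[CH2:9]1`, a cyclohexene with six carbons in its ring. Two bonds are new there: C6-C5 forms between two methylene ends, and C9-C1 forms between the other methylene end of the diene and the formyl-bearing carbon of the dienophile. No bond breaks outright. C4-C9 drops to a single bond, C6-C2 drops to a single bond and C5-C1 drops to a single bond, while C2-C4 rises to a double bond. C1 is a stereocentre in the product, drawn with one configuration. A single level serves throughout, B3LYP-D3(BJ)/def2-SVP in the gas phase, for geometries and harmonic frequencies too; throughout this class two molecules become one; both reaction energies are taken between the separate, relaxed molecules of the two sides, the reactant side's energy being taken off the product side's; free energies are for ideal gases at 298.15 K, each species at 1 atm. The electronic reaction energy of this step, -49.7 kcal/mol, becomes -31.3 kcal/mol in free energy: the correction amounts to +18.4 kcal/mol. Two molecules end as one, so free motion has turned into vibration: the entropy term alone comes to +14.4 kcal/mol; zero-point energy and thermal enthalpy make up the other +4.0 kcal/mol of the correction. Across all classes, over 22,021 computed steps in which two molecules become one (none larger than 28 non-hydrogen atoms), the median correction is +18.1 kcal/mol, four in five from +16.1 kcal/mol to +19.7 kcal/mol; a step of an unknown class can go by this: add 18.1 kcal/mol to its electronic reaction energy, give or take 2.0 kcal/mol. The margin is too narrow for some kinds of joining, though, whose correction is only about 15 kcal/mol. Among 4,078 counted steps of this class the median correction is +18.9 kcal/mol; +17.3 kcal/mol to +19.7 kcal/mol holds four in five; this step lies inside that range. The reaction energy in free energy of a further step of this class is estimated by its electronic reaction energy plus 18.9 kcal/mol, the margin being 1.6 kcal/mol, as far as that range reaches from the median; both margins are on the correction between the two kinds of energy, neither on the level's own error. The coarser rule, worked on this step, gives -31.6 kcal/mol where the calculation has -31.3 kcal/mol: 0.3 kcal/mol apart, inside the coarser rule's margin of 2.0 kcal/mol. The class's rule yields -49.7 kcal/mol plus 18.9 kcal/mol, that is -30.8 kcal/mol, and leaves 0.5 kcal/mol to the computed -31.3 kcal/mol: inside the class's margin of 1.6 kcal/mol; of the two the rule by the count of molecules lands nearer.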